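What sits on the atoms that react? The step to examine is `C[C:10]1=[CH:4][C@H:1]2[CH2:6][CH2:9][C@@H:3]1[C:8](C#N)=[C:7]2C#N>>C[c:10]1[cH:4][cH:1][c:7](C#N)[c:8](C#N)[cH:3]1.[CH2:6]=[CH2:9]`. The bonds that must break are C1-C6 and C3-C9, and each starts from a bridgehead carbon. C6 and C9 are plain methylene carbons joined to each other. Beside C3 stands C10, which bears the methyl group and is double-bonded to C4, and C4 is joined to C1. The other neighbours of the two bridgeheads are C8 and C7, which are double-bonded to each other and bear one cyano group each. What leaves, and what stays? C6 and C9 leave as an alkene, and C9-C6 rises to a double bond. The ring through C1, C4, C10, C3, C8 and C7 stays as the arene, with the methyl group and both cyano groups on it.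

The step drawn here, read from left to right, is a retro-Diels-Alder loss of an alkene from a bicyclooctadiene to an arene.

What has to be paid for this, and what comes back? The forecaster reasoned that breaking two strong single bonds would cost a great deal, and that the new pi bond and the finished ring would return much of it. It reasoned that the two cyano groups would lower the barrier a little. The forecaster expected the step to run mildly downhill in electronic energy.

How high is the climb, and on what terms is that question asked? Here the level is ωB97M-V/def2-TZVP//B3LYP-D3(BJ)/def2-SVP in the gas phase, energies are told in electronic energy and a barrier is measured from the minimum at the reactant end of the path, save where something else is named. The calculation finds a barrier that comes to 36.9 kcal/mol above the minimum at the reactant end of the path, in electronic energy at ωB97M-V/def2-TZVP//B3LYP-D3(BJ)/def2-SVP in the gas phase. The blind forecast of 35.0 kcal/mol for the barrier in electronic energy above the minimum at the reactant end of the path at ωB97M-V/def2-TZVP//B3LYP-D3(BJ)/def2-SVP in the gas phase turned out 1.9 kcal/mol too low, which counts as a hit.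

Can one number be trusted apart from the method behind it? The test is to keep the structures and change the level: on the geometries optimised at B3LYP-D3(BJ)/def2-SVP, the saddle point's and those of the minima on both sides, the barrier in electronic energy above the minimum at the reactant end of the path in the gas phase comes to 31.0 kcal/mol at B3LYP-D3(BJ)/def2-SVP, 34.3 kcal/mol at M06-2X/6-311+G(d,p), 37.8 kcal/mol at ωB97X-D/6-311+G(d,p) and 36.9 kcal/mol at ωB97M-V/def2-TZVP. How far does each step away from the level of the geometries reach? For the first comparison, from B3LYP-D3(BJ)/def2-SVP to M06-2X/6-311+G(d,p)//B3LYP-D3(BJ)/def2-SVP the barrier, counted from the minimum at the reactant end of the path, rises by 3.3 kcal/mol; both barriers are in electronic energy in the gas phase. For the second, from B3LYP-D3(BJ)/def2-SVP to ωB97X-D/6-311+G(d,p)//B3LYP-D3(BJ)/def2-SVP the barrier, counted from the minimum at the reactant end of the path, rises by 6.8 kcal/mol; both barriers are in electronic energy in the gas phase.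

One question remains: where does the step lead? The path ends with a 3.4 kcal/mol reaction energy between the minima at the two ends of the path, in electronic energy at ωB97M-V/def2-TZVP//B3LYP-D3(BJ)/def2-SVP in the gas phase. Turning to the balance between the two ends, the blind forecast of -6.0 kcal/mol for the reaction energy in electronic energy between the minima at the two ends of the path at ωB97M-V/def2-TZVP//B3LYP-D3(BJ)/def2-SVP in the gas phase turned out 9.4 kcal/mol too low. Beside it stands a 0.1 kcal/mol reaction energy between the minima at the two ends of the path, in electronic energy at B3LYP-D3(BJ)/def2-SVP in the gas phase.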